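Start with what the forecaster could see, and what it could not. It saw the reactant `C[CH:1](C)[C:8](C)(O)[CH:3]=O`, the two products `C[C:1](C)=[C:8](C)O` and `[CH2:3]=O`, and the list of bonds that change. It saw no energy, no length and no bond order from any calculation. You can read the same things off the drawing. C8 carries a hydroxyl group, a methyl group, the aldehyde carbon C3 and the carbon C1. C1 carries two methyl groups and the hydrogen H1. In this step C1-H1 breaks, C3-H1 forms and C8-C3 breaks, while C8-C1 rises to a double bond. The reacting atoms C1, H1, C3 and C8 form a ring of four atoms at the transition state.

How did the reasoning go from there? The forecaster reasoned that a four-membered array would give poor orbital overlap for a hydrogen shift across a breaking carbon-carbon bond, so it expected a costly step. The forecaster thought that the hydroxyl group and the methyl groups would stabilise the emerging double bond. It reasoned that this help would not offset the cost of the four-centre geometry. The forecaster judged the step to be energy-consuming overall, so it expected a late transition state. It therefore expected the bond from C8 to C3 to be stretched beyond a single bond, and it pictured the hydrogen between C1 and C3 with its old bond lengthened.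

Now to the calculation, and geometry comes before energy. Where does the hydrogen sit at the saddle point? The optimised reactant has C1-H1 at 1.11 Å at the reactant end of the path, and the saddle point has C1-H1 at 1.73 Å at the transition state. The forecast of 1.45 Å for C1-H1 came out 0.28 Å too short. On the other side of the hydrogen, C1-H1 at the transition state, 1.73 Å, is longer than C3-H1, 1.23 Å. What about the carbon-carbon bond that has to go? The path starts with C8-C3 at 1.53 Å at the reactant end of the path, and the saddle point shows C8-C3 at 1.67 Å at the transition state. For this bond, the forecast of 2.20 Å for C8-C3 came out 0.53 Å too long.

How far has each bond come? A word on the measure: the bond orders are of Wiberg's kind, in the IAO basis and the charges are IAO charges, at B3LYP-D3(BJ)/def2-SVP. By that measure C1-H1 stands at 79% of its change in bond order at the transition state, and C3-H1 stands at 73% of its change in bond order. For the carbon-carbon cleavage, C8-C3 stands at 24% of its change in bond order. Across all of them, the three forming and breaking bonds have made 59% of their change in bond order on average. On the position of the saddle point, the blind forecast that the transition state would be late does not hold: the transition state is central. The motion across the top belongs to the hydrogen: the saddle point has a single imaginary frequency of 967i cm-1, and of the stretching of the three forming and breaking bonds in the imaginary mode, C1-H1 makes up 78%.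

How high is the climb? You need the convention once: unless something else is named, an energy here is an electronic energy at ωB97M-V/def2-TZVP on geometries from B3LYP-D3(BJ)/def2-SVP in the gas phase, and a barrier is counted from the minimum at the reactant end of the path. Two other levels come ahead of the main one: the geometry level itself yields a barrier of 63.9 kcal/mol in electronic energy above the minimum at the reactant end of the path at B3LYP-D3(BJ)/def2-SVP in the gas phase. A second functional returns a barrier of 67.6 kcal/mol in electronic energy above the minimum at the reactant end of the path at M06-2X/def2-TZVP//B3LYP-D3(BJ)/def2-SVP in the gas phase. The reference value is a barrier of 67.7 kcal/mol in electronic energy above the minimum at the reactant end of the path at ωB97M-V/def2-TZVP//B3LYP-D3(BJ)/def2-SVP in the gas phase. The blind forecast of 68.0 kcal/mol for the barrier in electronic energy above the minimum at the reactant end of the path at ωB97M-V/def2-TZVP//B3LYP-D3(BJ)/def2-SVP in the gas phase came out 0.3 kcal/mol too high, which counts as a hit.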